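`C[N-:3][N+:6]#[C:8]C(F)(F)F.CCC[CH:7]=[CH2:1]`

A methyl group sits on N3 and a trifluoromethyl group on C8 of the nitrile imine `C[N-:3][N+:6]#[C:8]C(F)(F)F`, where N3 bears the formal negative charge and N6, between N3 and C8, the formal positive one. In the alkene `CCC[CH:7]=[CH2:1]`, a propyl chain sits on C7, and C1 is a methylene end. The other side of the arrow is `CCC[C@H:7]1[N:3](C)[N:6]=[C:8](C(F)(F)F)[CH2:1]1`.

As drawn, from left to right, this step is a 1,3-dipolar cycloaddition of a nitrile imine to an alkene.

Which bonds are new on the product side? C8-C1 forms between the trifluoromethyl-bearing carbon and the methylene end, and N3-C7 forms between the methyl-bearing nitrogen and the propyl-bearing carbon.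

Which bonds are gone? The triple bond and the alkene double bond are gone: C8-N6 drops to a double bond, and C1-C7 drops to a single bond. The two formal charges are absent from the product as drawn.

What ring results, and what stands on it? A five-membered ring holds N3, N6, C8, C1 and C7. C7 is a stereocentre, drawn as one configuration, with a hydrogen, the propyl chain, N3 and C1 as its four neighbours. C1 is a ring methylene.

Both levels are run on one set of geometries, from B3LYP-D3(BJ)/def2-SVP; all energies are electronic energies in the gas phase; by reaction energy is meant the difference between the separate, relaxed molecules of the two sides.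

This step's reaction energy reads -65.0 kcal/mol at B3LYP/def2-SVP and -71.8 kcal/mol at B3LYP-D3(BJ)/def2-SVP: the reaction energy shifts by -6.8 kcal/mol.

Among the 323 steps counted for this class, the median shift is -7.1 kcal/mol and eight of ten fall between -9.2 kcal/mol and -5.6 kcal/mol; this step, one of those counted, lies inside that span.

With a further step of this class in hand, its reaction energy at B3LYP/def2-SVP less 7.1 kcal/mol stands for the one at B3LYP-D3(BJ)/def2-SVP; 2.1 kcal/mol is the margin (how far that span reaches from its median); it is the shift's spread that the margin measures: how near either level comes to the true value is another matter.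

Applied to this step, the rule turns -65.0 kcal/mol into -72.1 kcal/mol (less 7.1 kcal/mol); at B3LYP-D3(BJ)/def2-SVP the calculation gives -71.8 kcal/mol, 0.3 kcal/mol away, inside the margin.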